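`CCC[C@@H:1]([SiH3:2])[C:3](C)=[O:9]`

Let us start with what sits on the left of the board: C1 carries a propyl chain, one hydrogen and the silyl group with Si2, and its neighbour C3 carries a methyl group and the carbonyl oxygen O9. We write the whole step out as `CCC[C@@H:1]([SiH3:2])[C:3](C)=[O:9]>>CCC/[CH:1]=[C:3](/C)[O:9][SiH3:2]`. The step drawn here, read from left to right, is a 1,3-shift of a silyl group from carbon to oxygen. Reading the two sides against each other, we see that Si2-O9 is the new bond and that Si2-C1 is lost, while C1-C3 rises to a double bond and C3-O9 drops to a single bond. Si2 travels from C1 to O9, and C3 stands between those two atoms.

What would we expect from these structures alone? Here we take up a forecaster who had the structures and no numbers. The forecaster reasoned that silicon can hold a fifth neighbour for a while. The forecaster pictured a single passage through one transition state, with silicon bridged between C1 and O9. The forecaster expected the Si2-O9 contact to develop ahead of any serious stretch in Si2-C1. It reasoned that the carbonyl oxygen would lean onto silicon, and that Si2-C1 would let go only then. The forecaster judged the transition state to be late. It argued that Si2-C1 would be long by then and that the C1-C3 double bond would be largely formed. The forecaster thought the strong silicon-oxygen bond of the product would lower the barrier somewhat, but it reasoned that bridging silicon between C1 and O9 would still cost energy. The forecaster inferred a value for the barrier from that balance.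

Now we walk the path from the reactant end, and we need our conventions on the board. The level is B3LYP-D3(BJ)/def2-SVP in the gas phase and the energies are given in electronic energy, unless something else is named; a barrier is counted from the minimum at the reactant end of the path. By bond order is meant the Wiberg bond order in the IAO basis, by charge the IAO charge. We put a finger on Si2 and its two contacts, O9 and C1, as the calculation has them. 3% into the stretch of the path in which the bonds change, the electronic energy at B3LYP-D3(BJ)/def2-SVP in the gas phase stands at 12.0 kcal/mol above the minimum at the reactant end of the path; Si2-O9 is 2.47 Å long (bond order 0.08), Si2-C1 is 1.94 Å long (0.83).

Where does the transition state lie? The transition state comes at 53% of the stretch of the path in which the bonds change. The blind forecast that the transition state would be late does not hold: judged by how far the bond changes have come at the transition state, 53% on average (under 40% early, over 60% late), the transition state is central; the per cent of the stretch says where it lies on the way, which is another measure. How high is the climb to that point? The calculation gives a barrier of 30.1 kcal/mol in electronic energy above the minimum at the reactant end of the path at ωB97M-V/def2-TZVP//B3LYP-D3(BJ)/def2-SVP in the gas phase. Next to it we write a barrier of 34.2 kcal/mol in electronic energy above the minimum at the reactant end of the path at B3LYP-D3(BJ)/def2-SVP in the gas phase. The blind forecast of 36.0 kcal/mol for the barrier in electronic energy above the minimum at the reactant end of the path at B3LYP-D3(BJ)/def2-SVP in the gas phase lies 1.8 kcal/mol over the calculated value and counts as a hit.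

And do Si2-O9 and Si2-C1 change together or one after the other? Si2-O9 is half changed at 50% of the stretch of the path in which the bonds change, and Si2-C1 is half changed at 51% of that stretch. The blind forecast that Si2-O9 would change before Si2-C1 along the path stays open: the calculation does not settle it. As for the shape of the path, the forecast that the path would run in one stage holds: the path runs in one stage.

We go back to Si2 and look at O9 and C1 once more. 75% into the stretch of the path in which the bonds change, the electronic energy at B3LYP-D3(BJ)/def2-SVP in the gas phase stands at 24.8 kcal/mol above the minimum at the reactant end of the path; Si2-O9 is 1.78 Å long (bond order 0.65), Si2-C1 is 2.50 Å long (0.12). At 75% of that stretch the path is not yet at its end: the energy there lies 30.1 kcal/mol above the minimum at the product end of the path. The step has a reaction energy of -5.3 kcal/mol in electronic energy between the minima at the two ends of the path at B3LYP-D3(BJ)/def2-SVP in the gas phase.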